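`Br[C:3]#[N+:4][O-:2].C[C:7](C)=[N:9]CC#N>>C[C:7]1(C)[O:2][N:4]=[C:3](Br)[N:9]1CC#N`

`C=C[C:3]#[N+:4][O-:2].C[C:7](C)=[N:9]CC#N>>C=C[C:3]1=[N:4][O:2][C:7](C)(C)[N:9]1CC#N`

The pair shown is made of two reactions of a single class: each time, from left to right as drawn, a 1,3-dipolar cycloaddition of a nitrile oxide to an imine.

The same imine stands on the left-hand side of the bromo member and of the vinyl member: C7, carrying two methyl groups, is double-bonded to N9, and N9 carries a cyanomethyl group. Beside it stands a nitrile oxide, in which N4 is bonded to both O2 and C3, with a triple bond between C3 and N4, a positive formal charge on N4 and a negative one on O2. Each right-hand side is one neutral molecule holding a ring of five atoms: C3, N4, O2, C7 and N9. In both members this ring has two bonds that the left-hand side lacks, C3-N9 and O2-C7. No bond is gone outright: each pair of atoms bonded on the left-hand side remains bonded on the right-hand side. C3-N4, triple on the left-hand side, is a double bond in the ring, N9-C7 drops to a single bond, and the formal charges are gone. The one changed group is the substituent on C3: a bromine atom in the bromo member and a vinyl group, joined through its inner carbon, in the vinyl member. C3 is itself an atom whose bonds change, and the group is attached directly to it on both sides of each reaction.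

Lower means more negative or less positive, and a lower member is named only where the two differ by more than 1.0 kcal/mol; either member's reaction energy is a difference between the separate, relaxed molecules of the two sides: right-hand side less left-hand side; structures are not part of the comparison: reactants and products are the gas-phase ones in both media; the four reaction energies are electronic energies, computed at B3LYP-D3(BJ)/def2-SVP.

In the gas phase the reaction energy of the bromo member is -47.0 kcal/mol and that of the vinyl member -39.4 kcal/mol, so that the bromo member lies 7.6 kcal/mol lower.

In a conductor-like polarizable continuum model of toluene the bromo member shows a reaction energy of -46.9 kcal/mol, the vinyl member one of -38.8 kcal/mol, so that the bromo member lies 8.1 kcal/mol lower.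

The difference, the vinyl member's reaction energy less the bromo member's, is itself a reaction energy: that of a formal exchange, the vinyl member's reaction run forwards and the bromo member's run backwards.

Between the gas phase and the conductor-like model of toluene the shifts in reaction energy are +0.1 kcal/mol for the bromo member, +0.6 kcal/mol for the vinyl member: the difference goes from +7.6 kcal/mol to +8.1 kcal/mol, a change of 0.5 kcal/mol.

For 81 counted pairs from 67 reactions of the class, signs aside, the median is 0.4 kcal/mol for a reaction energy's shift and 0.4 kcal/mol for a difference's change, and 0.7 kcal/mol bounds the change in eight pairs out of ten; 67 pairs can be ranked in the gas phase, and in the conductor-like model of toluene the ranking is unchanged in 66, reversed in none and lost, as too close, in 1; this pair was itself counted for the class.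

For one more pair from the class, estimate the difference in the conductor-like model of toluene by the one in the gas phase; eight times out of ten the two lie within 0.7 kcal/mol; of the 67 ranked pairs the ranking survives in 66; here the difference is no steadier than a single reaction energy, whose median shift is 0.4 kcal/mol against 0.4 kcal/mol; what is measured is the change of medium, not the error of the continuum model.

This pair: a change of 0.5 kcal/mol in the difference, within the 0.7 kcal/mol that covers eight pairs in ten; the ranking is the same both times: the bromo member lies lower in the gas phase and in the conductor-like model of toluene.

How often such an estimate holds was counted on some computed cases of the class; for further cases it may hold less often.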